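Notes to self on one starting structure, `C1CC([CH2:7]/[CH:9]=[CH:8]\[CH:6]=[CH2:2])C1`, and two ways out of it. The molecule has a four-membered ring with one open chain on it. The chain runs from the ring through C7, C9, C8 and C6 to the terminal methylene C2. As drawn, C9-C8 and C6-C2 are double bonds, and C7-C9 and C8-C6 are single. C7 carries H7.

Both paths move H7 from C7 to C2, and they share one list of bond changes. H7-C2 forms and H7-C7 breaks. C7-C9 rises to a double bond, and so does C8-C6. C9-C8 drops to a single bond, and so does C6-C2.

What differs is the alkene at the end. The EZ-alkenes path is `C1CC([CH2:7]/[CH:9]=[CH:8]\[CH:6]=[CH2:2])C1>>C1CC(/[CH:7]=[CH:9]/[CH:8]=[CH:6]\[CH3:2])C1`, ending in `C/C=C\C=C\C1CCC1`. The ZZ-alkenes path is `C1CC([CH2:7]/[CH:9]=[CH:8]\[CH:6]=[CH2:2])C1>>C1CC(/[CH:7]=[CH:9]\[CH:8]=[CH:6]/[CH3:2])C1`, ending in `[CH3:2]/[CH:6]=[CH:8]\[CH:9]=[CH:7]/C1CCC1`. Reading the two products: C8-C6 is drawn cis in both. The new C7-C9 double bond is drawn trans on the EZ-alkenes path, with the ring and C8 on opposite sides of it, and cis on the ZZ-alkenes path.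

Open questions to keep in front of me. At each transition state, how far has H7 travelled between C7 and C2? Where along its path does each transition state lie? How high is each barrier above the shared reactant? And what, if anything, separates the two saddle points?

The charges are IAO charges and the bond orders are of Wiberg's kind, in the IAO basis, at B3LYP-D3(BJ)/def2-SVP. Take the EZ-alkenes path: in the optimised structure, H7-C7 and H7-C2 are about equally far along at the EZ-alkenes transition state. Now the ZZ-alkenes path: here, H7-C7 and H7-C2 are about equally far along at the ZZ-alkenes transition state. As for the place along the path, the transition state is central in both paths.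

Next, the heights. What follows is electronic energy at ωB97M-V/def2-TZVP on geometries from B3LYP-D3(BJ)/def2-SVP in the gas phase wherever nothing else is named, with each barrier counted from the reactant at its lowest located minimum. Both barriers start from the one reactant, `C=C/C=C\CC1CCC1`. In the calculation, going from the EZ-alkenes path to the ZZ-alkenes path raises the barrier in electronic energy above the reactant at its lowest located minimum at ωB97M-V/def2-TZVP//B3LYP-D3(BJ)/def2-SVP in the gas phase by 1.4 kcal/mol, from 38.5 kcal/mol to 39.9 kcal/mol. The EZ-alkenes path is favoured over the ZZ-alkenes path, of the paths computed.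

Now set the two saddle points next to each other, bond by bond and atom by atom: the two paths are about the same in the mean share of their change in bond order that the two forming and breaking bonds have made, the charge on H7, the charge on C7, the charge on C2 and the synchronicity, all at the transition state.

Then the product side, where the two drawn alkenes part ways at C7-C9. The reaction energy in electronic energy between the separate, relaxed molecules of the two sides at ωB97M-V/def2-TZVP//B3LYP-D3(BJ)/def2-SVP in the gas phase on the ZZ-alkenes path, -1.2 kcal/mol, is higher than that on the EZ-alkenes path, -2.6 kcal/mol.

Last comes the pair of barriers from the level of the geometries, to read beside the gap above: the barrier in electronic energy above the reactant at its lowest located minimum at B3LYP-D3(BJ)/def2-SVP in the gas phase on the EZ-alkenes path, 35.0 kcal/mol, is lower than that on the ZZ-alkenes path, 36.5 kcal/mol.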